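On seeing the five-membered ring in `O=[c:2]1[o:8][n:1][c:4]([CH2:7]c2ccc(-c3ccco3)cc2)[o:9]1>>O=[C:2]=[O:8].c1coc(-c2ccc([CH2:7][N:1]=[C:4]=[O:9])cc2)c1`, the forecaster thought of a single passage in which the ring would fall apart while a benzylic carbon would swing from carbon to nitrogen. As drawn, from left to right, this step is a loss of carbon dioxide from a dioxazolone to an isocyanate (the Lossen type). The ring of the reactant runs from C2 through O8, N1, C4 and O9 back to C2, and C2 also carries an exocyclic oxygen through a double bond. Outside the ring, C4 bears C7, a methylene carbon joined to a benzene ring, and that benzene ring carries a furan ring at its para position. As drawn, C7-C4 breaks, N1-O8 breaks and C2-O9 breaks, while C7-N1 forms. C2 departs with O8 and the exocyclic oxygen as carbon dioxide. N1, C4 and O9 remain as the isocyanate group, now attached to C7 through N1.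

The forecaster reasoned that the nitrogen-oxygen bond was the weakest link. Its heterolytic loosening would leave N1 deficient in electrons, and that deficiency would pull the migrating C7 across. The forecaster argued that the benzyl group should migrate well because the aryl ring and the furan conjugated to it could carry partial positive charge at C7. It reasoned that the carbonyl at C2 and the lone pairs of O9 should help the ring oxygen leave as carbon dioxide. The forecaster judged that breaking three bonds in one passage would be costly, and it concluded that this cost would fix its estimate of the barrier. In the forecaster's view, the loss of the ring's stabilisation would add to that cost. For the transition state, the forecaster pictured cleavage of the nitrogen-oxygen bond running ahead of the migration. C7 should stand only partway between C4 and N1. C7-C4 should be stretched, and C7-N1 should still be long. The forecaster concluded that the transition state would be central because one part of the change would be advanced and the other would not.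

The energies come next. In all that follows, barriers are counted from the minimum at the reactant end of the path; unless something else is named they are given in free energy (low modes after Grimme, 1 M), in the gas phase, at ωB97M-V/def2-TZVP//B3LYP-D3(BJ)/def2-SVP. For the overall balance of the step, the calculation places a -43.9 kcal/mol reaction energy in free energy (low modes after Grimme, 1 M) between the minima at the two ends of the path at ωB97M-V/def2-TZVP//B3LYP-D3(BJ)/def2-SVP in the gas phase. The climb itself comes out as a 38.0 kcal/mol barrier in free energy (low modes after Grimme, 1 M) above the minimum at the reactant end of the path at ωB97M-V/def2-TZVP//B3LYP-D3(BJ)/def2-SVP in the gas phase. The blind forecast of 32.0 kcal/mol for the barrier in free energy (low modes after Grimme, 1 M) above the minimum at the reactant end of the path at ωB97M-V/def2-TZVP//B3LYP-D3(BJ)/def2-SVP in the gas phase was 6.0 kcal/mol too low. The saddle point carries a single imaginary frequency of 424i cm-1.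

The geometry can be read bond by bond, and the migration concerns C7-C4 and C7-N1. The optimised structures along the path have C7-C4 measuring 1.49 Å at the reactant end of the path and C7-C4 measuring 1.58 Å at the transition state. The forecast of 1.85 Å for C7-C4 was 0.27 Å too long. The bond that forms at N1 appears as C7-N1 measuring 1.45 Å at the product end of the path, with C7-N1 measuring 2.24 Å at the transition state. The forecast of 2.10 Å for C7-N1 was 0.14 Å too short, which counts as a hit. The two ring bonds that break start from N1-O8 measuring 1.41 Å at the reactant end of the path and C2-O9 measuring 1.39 Å. At the saddle point the same two bonds show N1-O8 measuring 1.94 Å at the transition state and C2-O9 measuring 2.14 Å.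

The bonding itself comes next, and here bond orders are Wiberg bond orders in the IAO basis and charges are IAO charges, at B3LYP-D3(BJ)/def2-SVP. The two breaking ring bonds keep a bond order of 0.35 for N1-O8 at the transition state and a bond order of 0.19 for C2-O9. The migration shows a bond order of 0.80 for C7-C4 and a bond order of 0.12 for C7-N1. The computed structure also has a bond order of 1.68 for O8-C2 and a bond order of 1.50 for C4-O9. Within the ring, O9 carries a charge of -0.30 e on O9 at the reactant end of the path and a charge of -0.48 e on O9 at the transition state. Its partner O8 carries a charge of -0.22 e on O8 at the reactant end of the path and a charge of -0.30 e on O8 at the transition state.

Attention now turns to the imaginary mode. Of the stretching of the four forming and breaking bonds in the imaginary mode, N1-O8 makes up 46%, and of the stretching of the four forming and breaking bonds in the imaginary mode, C2-O9 makes up 40%. Of the stretching of the four forming and breaking bonds in the imaginary mode, C7-N1 makes up 10%, and of the stretching of the four forming and breaking bonds in the imaginary mode, C7-C4 makes up 4%.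

The remaining question is how far each bond has come. N1-O8 has made 65% of its change in bond order at the transition state, and C2-O9 has made 80% of its change in bond order. C7-C4 has made 21% of its change in bond order, and C7-N1 has made 11% of its change in bond order. The four forming and breaking bonds have made 44% of their change in bond order on average. The path runs in one stage. The blind forecast that the transition state would be central holds: this is a central transition state.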